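Two small molecules meet in this step. The ketene `CO[CH:7]=[C:8]=O` carries a methoxy group and one hydrogen on C7, while C8 is the cumulated carbon that bears the carbonyl oxygen. The partner `C1[CH:4]=[CH:2]1` is a three-membered ring in which C4 and C2 share the double bond and a methylene group bridges them.

Which bonds must change? In the product `CO[C@H:7]1[C:8](=O)[C@@H:4]2C[C@H:2]12` a four-membered ring has closed onto the three-membered one. C7-C2 forms and C8-C4 forms. C7-C8 drops to a single bond, and C4-C2 drops to a single bond as well, while the carbonyl group on C8 stays.

What would one expect from the structures alone? The forecaster reasoned that C8 is the electrophilic carbon of the ketene and should reach the ring carbon C4 while C7 still waits for C2. It thought that the lone pair of the methoxy oxygen would make C7 the reluctant end. The forecaster pictured a single saddle point with two phases, and it expected that saddle point to be central. The forecaster argued that the bent double bond of the small ring should be a willing partner, so the barrier was expected to lie under that of an ordinary alkene.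

To follow the path, two conventions are needed. On energies, what follows is electronic energy at B3LYP-D3(BJ)/def2-SVP in the gas phase wherever nothing else is named, with each barrier counted from the complex of the two partners. On the electronic measures, charges are IAO charges and bond orders are Wiberg bond orders in the IAO basis.

Where do the four reacting carbons stand at the start of the stretch? Looking at the two gaps between the partners, 2% into the stretch of the path in which the bonds change, the electronic energy at B3LYP-D3(BJ)/def2-SVP in the gas phase stands at 4.4 kcal/mol above the complex of the two partners; C7-C2 is 2.87 Å long (bond order 0.03), C8-C4 is 2.44 Å long (0.10).

How high is the top of the climb? The path's own summit is a 7.1 kcal/mol barrier in electronic energy above the complex of the two partners at B3LYP-D3(BJ)/def2-SVP in the gas phase. A single-point energy on the same geometries yields an 11.0 kcal/mol barrier in electronic energy above the complex of the two partners at ωB97M-V/def2-TZVP//B3LYP-D3(BJ)/def2-SVP in the gas phase. As to the height, the blind forecast of 16.0 kcal/mol for the barrier in electronic energy above the complex of the two partners at B3LYP-D3(BJ)/def2-SVP in the gas phase lies 8.9 kcal/mol over the calculated value.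

Where on the path does that summit lie? The transition state comes at 18% of the stretch of the path in which the bonds change. On its position, the blind forecast that the transition state would be central does not hold: judged by how far the bond changes have come, the transition state is early.

Do the two new bonds close in one motion? The midpoints of the two changes answer this: C8-C4 is half changed at 25% of the stretch of the path in which the bonds change, whereas C7-C2 is half changed at 60% of that stretch. Concerning the sequence, the blind forecast that C8-C4 would change before C7-C2 along the path holds: along the path C8-C4 changes before C7-C2.

What remains to be done on the product side? The thing to look at now is the gap between the methoxy-bearing carbon and its ring partner, next to the bond at the carbonyl carbon. There, 75% into the stretch of the path in which the bonds change, the electronic energy at B3LYP-D3(BJ)/def2-SVP in the gas phase stands at 23.4 kcal/mol below the complex of the two partners; C7-C2 is 2.08 Å long (bond order 0.63), C8-C4 is 1.50 Å long (0.97).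

What, then, is the form of the whole path? The blind forecast that the path would run in two stages holds: the path runs in two stages through a single transition state, with no minimum between them.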